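Read off the drawing of `C[C:8]#[N+:3][CH-:9]/[C:5](C)=[N:1]/c1cccnc1>>C[c:8]1[n:3][cH:9][c:5](C)[n:1]1-c1cccnc1`, a methyl group sits on C8 and a pyridyl ring on N1, and these two atoms are the ones that meet. The step drawn here, read from left to right, is a ring closure of a C-imidoyl nitrile ylide to an imidazole.

The ylide on the left is an open chain, and C8 and N1 are its two ends. Its formal charges stand side by side: N3 carries a plus and C9 a minus. C9 bears one hydrogen, and its neighbour C5 bears a second methyl group. As drawn, C8-N3 is a triple bond, C5-N1 is a double bond, and C9-C5 is a single bond.

The molecule on the right is a five-membered ring with two nitrogens in it, and it carries no formal charge. The new bond on this side is C8-N1, which closes the ring. No drawn bond breaks, and one molecule gives one molecule. Written with alternating single and double bonds, the ring shows changes in the bonds that were already there. C8-N3 drops to a double bond. C9-C5 rises to a double bond. C5-N1 drops to a single bond, and N1 is now bonded to C5 and C8 as well as to its pyridyl ring.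

A single level serves throughout, B3LYP-D3(BJ)/def2-SVP in the gas phase, for geometries and harmonic frequencies too; both reaction energies are taken between the reactant and the product, each at its lowest located minimum, the reactant side's energy being taken off the product side's; in this class one molecule becomes another. This step has an electronic reaction energy of -55.4 kcal/mol; with zero-point energy it stands at -52.7 kcal/mol: a correction of +2.7 kcal/mol. With the count of molecules unchanged no vibration is won from free motion or lost to it; each vibration holds zero-point energy even at absolute zero, and the correction comes from how stiff the vibrations are on either side. Over 14,077 computed steps of every class in which one molecule becomes another (up to 26 non-hydrogen atoms), the middle one of the corrections is 0.0 kcal/mol; four in five stay between -0.9 kcal/mol and +1.8 kcal/mol; for a step whose class is not counted, that gives: the electronic reaction energy as it stands, margin 1.8 kcal/mol. In this class by itself 43 steps are counted: a median correction of +3.0 kcal/mol, with four in five from +2.7 kcal/mol to +3.3 kcal/mol; the step told here stands at the lower end of that range. For a further step of the class: add 3.0 kcal/mol to its electronic reaction energy to obtain the one with zero-point energy; margin 0.3 kcal/mol, that range's farthest reach from its median; a margin here is on the correction alone, not on the reaction energy's own accuracy. Worked on this step, the rule by the count of molecules keeps -55.4 kcal/mol; computed: -52.7 kcal/mol; 2.7 kcal/mol apart, outside the count's margin of 1.8 kcal/mol. Worked with the class's median, -55.4 kcal/mol plus 3.0 kcal/mol comes to -52.4 kcal/mol, 0.3 kcal/mol from the computed -52.7 kcal/mol, inside the class's margin of 0.3 kcal/mol; the nearer estimate is the class's. With the geometries unchanged, a better level, ωB97M-V/def2-TZVP, gives this step an electronic reaction energy of -63.0 kcal/mol.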